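`COC(OC)[C@@H]1C[C@H:6]2[CH:4]=[N:5][C@:1]1(C)[N:2]=[N:7]2`

To see what happens at C1-N2 and N7-C6, read the step as drawn: `COC(OC)[C@@H]1C[C@H:6]2[CH:4]=[N:5][C@:1]1(C)[N:2]=[N:7]2>>COC(OC)[C@@H]1C[CH:6]=[CH:4][N:5]=[C:1]1C.[N:7]#[N:2]`. As drawn, from left to right, this step is a retro-Diels-Alder loss of dinitrogen from the bridged adduct of an azine and an alkene or allene.

The left side is one molecule, `COC(OC)[C@@H]1C[C@H:6]2[CH:4]=[N:5][C@:1]1(C)[N:2]=[N:7]2`, a bicyclic compound with three bridges of two atoms each between the bridgehead carbons C1 and C6. One bridge is the azo unit, N2 double-bonded to N7. The second is the imine unit, C4 double-bonded to N5. The third is a saturated two-carbon link, made of a methylene group and a ring carbon bearing the dimethoxymethyl group. The right side holds two molecules: `COC(OC)[C@@H]1C[CH:6]=[CH:4][N:5]=[C:1]1C`, a six-membered ring containing one nitrogen atom, and `[N:7]#[N:2]`, dinitrogen. C1-N2 breaks and N7-C6 breaks, which cuts the azo bridge out of the bicycle at both ends. The drawing joins no two atoms that were unconnected on the left; what is new on the product side are multiple bonds. N2-N7 rises to a triple bond, C1-N5 rises to a double bond and C6-C4 rises to a double bond, while C4-N5 drops to a single bond. C1 carries a methyl group, and C6 and C4 carry one hydrogen each. C1 and C6 are drawn as stereocentres on the left, and on the right each is a carbon of a double bond.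

A single level serves throughout, B3LYP-D3(BJ)/def2-SVP in the gas phase, for geometries and harmonic frequencies too; in this class one molecule becomes two; a reaction energy here is the product side's energy less the reactant side's, taken between the separate, relaxed molecules of the two sides. This step has an electronic reaction energy of -32.5 kcal/mol; with zero-point energy it stands at -36.6 kcal/mol: a correction of -4.1 kcal/mol. Every vibration keeps some energy even at absolute zero, its zero-point energy; where one molecule splits, some of its vibrations turn into translation and rotation of the two parts, which takes from the product side's zero-point energy. Class aside, over 8,144 computed steps in which one molecule becomes two, none larger than 24 non-hydrogen atoms, the correction has a median of -3.8 kcal/mol, and four in five lie between -5.0 kcal/mol and -2.4 kcal/mol; where no class is known, take 3.8 kcal/mol off the electronic reaction energy and keep a margin of 1.4 kcal/mol. In this one class 538 steps are counted: median correction -4.1 kcal/mol, four fifths of them between -4.4 kcal/mol and -3.8 kcal/mol; the step told here stands inside that range. The reaction energy with zero-point energy of a further step of this class is estimated by its electronic reaction energy less 4.1 kcal/mol, the margin being 0.3 kcal/mol, that range's farthest reach from its median; the margins told here describe the correction's spread, not the reaction energy's accuracy. On this step the coarser rule gives -36.3 kcal/mol against -36.6 kcal/mol computed: 0.3 kcal/mol apart, inside the coarser rule's margin of 1.4 kcal/mol. With the class's median, -32.5 kcal/mol less 4.1 kcal/mol, the estimate for this step, -36.6 kcal/mol, meets the computed value to the tenth; here the class's rule comes nearer.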